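Look at what the forecaster had in front of it: the two structures, the list of bonds that change, the level, the medium and the question. What it lacked was any number from the calculation, so it had no energy, no length and no charge to work with.

Let us read the structures the same way. Partner A is `N[NH:5][NH2:9]`, which bears H5, N5, H9 and N9, and partner B is `[H]/[N:8]=[CH:2]/OC`, which bears C2 and N8. In partner A three nitrogens form a chain, and N5 is the middle one. In partner B a methoxy group sits on C2, and C2 is double-bonded to N8. What has to happen? H5 moves from N5 to C2, and H9 moves from N9 to N8. Two bonds form, C2-H5 and N8-H9, and two break, N5-H5 and N9-H9. C2-N8 drops to a single bond, and N5-N9 rises to a double bond. At the transition state the six reacting atoms form a ring, running C2, H5, N5, N9, H9, N8 and back to C2.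

Now follow the forecaster. It pictured one cyclic move in which partner A hands both hydrogens across the double bond of partner B. How high would the barrier be? The forecaster reasoned that a polar double bond and an easily oxidised donor should give a barrier below that of the same transfer onto a simple alkene. It reasoned that the step should release energy as a weak nitrogen-nitrogen single bond becomes a double bond. Where would the saddle point sit? The forecaster concluded that a step releasing energy should place it midway, with both hydrogens caught between their old and new partners. It expected a central transition state. The breaking N5-H5 should be stretched, and the forming N8-H9 should still be somewhat long. It also guessed a figure for the barrier and for each of these two lengths.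

Now you can turn to the calculation. Energies are given in electronic energy at ωB97M-V/def2-TZVP//B3LYP-D3(BJ)/def2-SVP in the gas phase, unless something else is named, and a barrier is counted from the separated molecules. Across the whole step, the calculation arrives at a reaction energy in electronic energy between the separate, relaxed molecules of the two sides at ωB97M-V/def2-TZVP//B3LYP-D3(BJ)/def2-SVP in the gas phase that comes to 0.8 kcal/mol.

How high is the barrier? On the geometries optimised at B3LYP-D3(BJ)/def2-SVP, the saddle point's and those of the minima on both sides, the barrier in electronic energy above the separated molecules in the gas phase comes to 39.7 kcal/mol at B3LYP-D3(BJ)/def2-SVP, 51.9 kcal/mol at M06-2X/def2-TZVP and 52.5 kcal/mol at ωB97M-V/def2-TZVP. The blind forecast of 19.0 kcal/mol for the barrier in electronic energy above the separated molecules at ωB97M-V/def2-TZVP//B3LYP-D3(BJ)/def2-SVP in the gas phase came out 33.5 kcal/mol too low.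

What does it cost the two molecules to take up their shapes at the saddle point? The electronic distortion energy of partner A at B3LYP-D3(BJ)/def2-SVP in the gas phase, 62.2 kcal/mol, is larger than that of partner B, 19.4 kcal/mol. Set beside that stands an electronic interaction energy of -42.0 kcal/mol between the two distorted partners at the transition state at B3LYP-D3(BJ)/def2-SVP in the gas phase.

What about the frontier orbitals? The calculation places the HOMO of partner A at -6.4 eV at B3LYP-D3(BJ)/def2-SVP and the LUMO of partner B at 0.4 eV at B3LYP-D3(BJ)/def2-SVP. The gap from the HOMO of partner B to the LUMO of partner A at B3LYP-D3(BJ)/def2-SVP, 8.4 eV, is larger than the gap from the HOMO of partner A to the LUMO of partner B at B3LYP-D3(BJ)/def2-SVP, 6.8 eV.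

Now for charge and bond order. By bond order is meant the Wiberg bond order in the IAO basis, by charge the IAO charge, at B3LYP-D3(BJ)/def2-SVP. Which way does charge move? Partner A has given up 0.09 e of charge at the transition state, and partner B has taken up 0.09 e of charge at the transition state.

Next, the geometry of the ring. Take the new bond at N8: the path ends with N8-H9 measuring 1.02 Å at the product end of the path, and the optimised saddle point has N8-H9 measuring 1.16 Å at the transition state. The forecast of 1.40 Å for N8-H9 came out 0.24 Å too long.

What about H5 on N5? The path opens with N5-H5 measuring 1.02 Å at the reactant end of the path, and the saddle point has N5-H5 measuring 1.17 Å at the transition state. The forecast of 1.30 Å for N5-H5 came out 0.13 Å too long.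

The ring holds two further bonds to hydrogen, and the computed structure has C2-H5 measuring 1.52 Å and N9-H9 measuring 1.45 Å.

Between the heavy atoms you find an N5-N9 bond order of 1.29 and a C2-N8 bond order of 1.33.

How far has each bond to hydrogen come? C2-H5 has covered 31% of the way to its product bond order, and N8-H9 has covered 67% of the way to its product bond order. On partner A, N5-H5 has covered 30% of the way to its product bond order, and N9-H9 has covered 67% of the way to its product bond order. The path has a single stage. The four forming and breaking bonds have made 49% of their change in bond order on average at the transition state. The blind forecast that the transition state would be central holds: this is a central transition state.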